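`[H]/[N:7]=[CH:4]/[CH:3](N)[CH:9](C)[NH:6]C`

I start with what is on the drawing. At one end of this small chain sits an imine: N7, carrying its own hydrogen, is double-bonded to C4. C4 is joined to C3, a carbon that bears an amino group. C3 is joined to C9, which bears a methyl group and the nitrogen N6. That nitrogen carries a methyl group of its own and the hydrogen H6. The reaction as drawn is `[H]/[N:7]=[CH:4]/[CH:3](N)[CH:9](C)[NH:6]C>>C/[N:6]=[CH:9]/C.N/[CH:3]=[CH:4]\[NH2:7]`.

Reading across the arrow, H6 has to move from N6 to N7: N7-H6 forms and N6-H6 breaks. C9-C3 breaks as well. C9-N6 rises to a double bond, C3-C4 rises to a double bond, and N7-C4 drops to a single bond. The chain ends up as two molecules, `C/C=N/C` and `N/C=C\N`. One is an imine with a methyl group on its nitrogen; the other has a nitrogen on each carbon of its new double bond. At the saddle point the reacting atoms form a ring of six atoms.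

The saddle point and the minima on both sides were optimised at B3LYP-D3(BJ)/def2-SVP, and every other level here is a single-point energy on those same structures. A barrier quoted in a paper is always a barrier at some level, and two questions are open. How high is this barrier? And how far does that number differ from one level to the next?

For everything that comes now, barriers are counted from the minimum at the reactant end of the path; unless something else is named they are given in electronic energy, in the gas phase, at B3LYP-D3(BJ)/def2-SVP. Start with the dispersion term, which can be switched off in the calculation. At B3LYP-D3(BJ)/def2-SVP, in electronic energy, the D3(BJ) dispersion term lowers the barrier, counted from the minimum at the reactant end of the path, by 1.3 kcal/mol. Now a different level on the same structures. In electronic energy in the gas phase, the change from B3LYP-D3(BJ)/def2-SVP to M06-2X/def2-TZVP//B3LYP-D3(BJ)/def2-SVP raises the barrier, counted from the minimum at the reactant end of the path, by 6.4 kcal/mol. One level remains. In electronic energy in the gas phase, the change from B3LYP-D3(BJ)/def2-SVP to ωB97M-V/def2-TZVP//B3LYP-D3(BJ)/def2-SVP raises the barrier, counted from the minimum at the reactant end of the path, by 9.3 kcal/mol.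

What, then, are the barriers themselves? The barrier in electronic energy above the minimum at the reactant end of the path in the gas phase, always with the saddle point and the minima on both sides as optimised at B3LYP-D3(BJ)/def2-SVP, comes to 29.7 kcal/mol at B3LYP-D3(BJ)/def2-SVP, 31.0 kcal/mol at B3LYP/def2-SVP, 36.1 kcal/mol at M06-2X/def2-TZVP and 38.9 kcal/mol at ωB97M-V/def2-TZVP.

A chemist also asks about the two ends of the path. At the level of the geometry, the calculation arrives at a 3.9 kcal/mol reaction energy in electronic energy between the minima at the two ends of the path at B3LYP-D3(BJ)/def2-SVP in the gas phase. Without the dispersion term, the entry is a 1.2 kcal/mol reaction energy in electronic energy between the minima at the two ends of the path at B3LYP/def2-SVP//B3LYP-D3(BJ)/def2-SVP in the gas phase. Next comes a 5.9 kcal/mol reaction energy in electronic energy between the minima at the two ends of the path at M06-2X/def2-TZVP//B3LYP-D3(BJ)/def2-SVP in the gas phase. The remaining level gives a 6.8 kcal/mol reaction energy in electronic energy between the minima at the two ends of the path at ωB97M-V/def2-TZVP//B3LYP-D3(BJ)/def2-SVP in the gas phase.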